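`OC[C@H]1C[C@H:1]1[OH:7]`

On C1 of the three-membered carbon ring in `OC[C@H]1C[C@H:1]1[OH:7]` sit a hydrogen, H1, and a hydroxyl group, O7-H7; one ring neighbour of C1 is a methylene carbon, and the other carries a hydroxymethyl group. The whole reaction reads `OC[C@H]1C[C@H:1]1[OH:7]>>[H][H].OC[C@H]1C[C:1]1=[O:7]`. What changes in this step is this: a hydrogen-hydrogen bond forms, a carbon-hydrogen bond breaks, a hydrogen-oxygen bond breaks and a carbon-oxygen single bond becomes a double bond; the class of this step holds steps that start from one molecule, taken from two public data sets and computed anew, that share one pattern of such changes with it. The class takes in which changing bonds share an atom and leaves out all else in a structure; in size the members go up to 9 non-hydrogen atoms.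

The starting material is a single neutral molecule, a cyclopropanol with a second hydroxyl group on its side chain. Of these two hydroxyl groups, the one that reacts is the one on the ring. H1 and H7 sit on neighbouring atoms, C1 and O7, which are joined by a single bond. C1-H1 breaks and O7-H7 breaks, while H1-H7 forms and gives dihydrogen, `[H][H]`. C1-O7 rises to a double bond. At the saddle point, C1, O7, H7 and H1 form a ring of four atoms. Both hydrogens come from the one molecule, and the drawn equation shows no other reagent. C1 is drawn with a defined configuration in the reactant. The other product, `[O:7]=[C:1]1C[C@@H]1CO`, is a cyclopropanone: C1 is now a carbonyl carbon in the ring, bears no hydrogen and has no defined configuration, and O7 is its carbonyl oxygen, with no hydrogen on it. Both barriers count from the minimum at the reactant end of the path, at B3LYP-D3(BJ)/def2-SVP, with geometries and harmonic frequencies of that level, as an ideal gas at 298.15 K and 1 atm; in this class one molecule passes through the saddle point. A free energy of activation holds more than the electronic barrier: the changes in zero-point energy and thermal enthalpy, and the entropy change times minus the temperature. In free energy the barrier of this step reads 87.4 kcal/mol, in electronic energy 93.3 kcal/mol: they differ by the correction, -5.9 kcal/mol. 102 steps of the class are counted: their median correction is -5.9 kcal/mol, and four of five run from -6.9 kcal/mol to -5.4 kcal/mol; this step's correction lies inside that range. With only the electronic barrier of a further step in hand: take off 5.9 kcal/mol, keep 1.0 kcal/mol as margin; at least four of five counted steps lay inside. On this step the rule predicts 87.4 kcal/mol, the calculation finds 87.4 kcal/mol, 0.0 kcal/mol away, inside the margin.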